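Look at what sits on the reacting atoms. In the azide `CC(C)(C)[N:4]=[N+:5]=[N-:1]`, the tert-butyl group stands on N4, the nitrogen at one end of the chain N4, N5, N1, and the other end, N1, carries no substituent. The azide is drawn with a plus on N5 and a minus on N1. In the alkene `NC(=O)[CH:9]=[CH2:8]`, the amide group stands on C9 through its carbonyl carbon, and C8 is a bare methylene end. So you have one substituted end and one free end on each partner. How do they pair up? Here is the reaction as drawn: `CC(C)(C)[N:4]=[N+:5]=[N-:1].NC(=O)[CH:9]=[CH2:8]>>CC(C)(C)[N:4]1[N:5]=[N:1][C@H:9](C(N)=O)[CH2:8]1`. Read the labels across the arrow. N4, with its tert-butyl group, ends up bonded to the methylene carbon C8, and the free nitrogen N1 ends up bonded to C9, the carbon with the amide group.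

What forms, then? N4-C8 forms and N1-C9 forms, in the same step. And the multiple bonds? C8-C9 drops to a single bond, and N4-N5 drops to a single bond as well. In the drawn product the one double bond of the ring lies between N5 and N1. Count round that ring: N4, N5, N1, C9, C8, and back to N4, so the product is a five-membered ring, and its drawing has neither plus nor minus. C9 now holds four different neighbours: a hydrogen, the amide group, N1 and C8. What lies between the two ends of the step? In the calculation the reacting atoms stand at the saddle point in a ring of five atoms, and the amide carbonyl group is s-cis to the reacting C8-C9 double bond. How high is that saddle point?

No structure was relaxed in a solvent: each number there rests on single points at the gas-phase geometries and is set against the gas phase; energies are electronic, at B3LYP-D3(BJ)/def2-SVP, the barrier counted from the complex of the two partners; 0.5 kcal/mol or less counts as about the same. The calculation gives a barrier of 16.7 kcal/mol in the gas phase for this step. For acetonitrile, the conductor-like model lowers the barrier by 0.1 kcal/mol; SMD lowers it by 0.5 kcal/mol: both count as about the same as in the gas phase. The tert-butyl group stays on N4 and the amide group on C9 throughout the step. For toluene, the conductor-like model lowers the barrier by 0.1 kcal/mol; SMD lowers it by 0.7 kcal/mol: the first counts as about the same as in the gas phase. Between the two solvents in the conductor-like model the barrier differs by 0.0 kcal/mol, which counts as about the same. By charge is meant the IAO charge. The labelled atoms are N4, N5 and N1 of the azide chain and C8 and C9 of the alkene, and at them N4-C8 and N1-C9 form while N4-N5 and C8-C9 drop to single bonds. The labelled atoms bear 0.27 e less charge, whatever its sign, at the transition state than at the reactant end of the path. Of every 100 steps computed alike whose labelled atoms bear over 0.10 e less charge, signs aside, at the transition state, acetonitrile in the conductor-like model lowers the barrier in 31, leaves it about the same in 36 and raises it in 33: this step is one of the 36 with about the same barrier; in SMD acetonitrile leaves this step's barrier about the same.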